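`C[C:7](=[O:4])[O:1][C@@H:3](c1cccc(Cl)c1)[CH3:5]`

A: C3 carries three groups beside its hydrogen: a benzene ring with a chlorine on it, the ester oxygen O1, and a methyl carbon, C5, which holds H5. O1 is bonded to C7, and C7 bears the carbonyl oxygen O4 and a second methyl group. The step as drawn is `C[C:7](=[O:4])[O:1][C@@H:3](c1cccc(Cl)c1)[CH3:5]>>C[C:7]([OH:4])=[O:1].Clc1cccc([CH:3]=[CH2:5])c1`.

B: What has to change between the two sides?

A: As drawn, from left to right, this step is an ester pyrolysis (syn elimination of an acid from a carboxylic or carbonic ester). H5-O4 forms, H5-C5 breaks and C3-O1 breaks. C5-C3 rises to a double bond, as does O1-C7, and C7-O4 drops to a single bond.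

B: And the shape of the saddle point?

A: The reacting atoms form a ring of six atoms: H5, O4, C7, O1, C3 and C5.

B: Two questions, then. How high is that saddle point, and is "the barrier" one number or several?

A: We need a convention for that: barriers are counted from the reactant at its lowest located minimum; unless something else is named they are given in electronic energy, in the gas phase, at ωB97M-V/def2-TZVP//B3LYP-D3(BJ)/def2-SVP. On that footing, the calculation gives a 50.2 kcal/mol barrier in electronic energy above the reactant at its lowest located minimum at ωB97M-V/def2-TZVP//B3LYP-D3(BJ)/def2-SVP in the gas phase.

B: Now add the zero-point term.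

A: The step then has a 45.8 kcal/mol barrier in electronic energy with zero-point energy above the reactant at its lowest located minimum at ωB97M-V/def2-TZVP//B3LYP-D3(BJ)/def2-SVP in the gas phase.

B: And in enthalpy?

A: Next comes a 45.8 kcal/mol barrier in enthalpy above the reactant at its lowest located minimum at ωB97M-V/def2-TZVP//B3LYP-D3(BJ)/def2-SVP in the gas phase.

B: What do you mean by the free energy of activation?

A: It is the difference between the saddle point and the reactant in the thermodynamic potential of constant temperature and pressure, the quantity that enters the rate constant of the step.

B: Where does it stand for this step?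

A: With all modes harmonic, the step has a 44.7 kcal/mol barrier in free energy (harmonic, 1 atm) above the reactant at its lowest located minimum at ωB97M-V/def2-TZVP//B3LYP-D3(BJ)/def2-SVP in the gas phase. Going from electronic energy to free energy (harmonic, 1 atm) at B3LYP-D3(BJ)/def2-SVP in the gas phase lowers the barrier, counted from the reactant at its lowest located minimum, by 5.5 kcal/mol.

B: What about the treatment of the low modes?

A: That version of the free energy gives a 45.5 kcal/mol barrier in free energy (low modes after Grimme, 1 atm) above the reactant at its lowest located minimum at ωB97M-V/def2-TZVP//B3LYP-D3(BJ)/def2-SVP in the gas phase. Going from electronic energy to free energy (low modes after Grimme, 1 atm) at B3LYP-D3(BJ)/def2-SVP in the gas phase lowers the barrier, counted from the reactant at its lowest located minimum, by 4.7 kcal/mol.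

B: The standard state is still open. What happens when it changes?

A: The harmonic treatment then gives a 44.7 kcal/mol barrier in free energy (harmonic, 1 M) above the reactant at its lowest located minimum at ωB97M-V/def2-TZVP//B3LYP-D3(BJ)/def2-SVP in the gas phase. The low-mode treatment gives a 45.5 kcal/mol barrier in free energy (low modes after Grimme, 1 M) above the reactant at its lowest located minimum at ωB97M-V/def2-TZVP//B3LYP-D3(BJ)/def2-SVP in the gas phase.

B: Where does the step lead?

A: The path shows a reaction energy of 8.6 kcal/mol in electronic energy between the minima at the two ends of the path at B3LYP-D3(BJ)/def2-SVP in the gas phase. It has a reaction energy of 9.2 kcal/mol in electronic energy between the minima at the two ends of the path at ωB97M-V/def2-TZVP//B3LYP-D3(BJ)/def2-SVP in the gas phase.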